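In the step `O=c1[nH]c2c(cc1S(=O)(=O)c1ccccc1)[C:6](=[O:3])CCC2.[RuH:5]<-1<-2<-3<-4<-56(<-[NH:4](C)CC[O]6)<-[cH]6[c]1(C)[cH]5[c]2(C)[cH]3[c]46C>>O=c1[nH]c2c(cc1S(=O)(=O)c1ccccc1)[C@H:6]([OH:3])CCC2.[Ru:5]<-1<-2<-3<-4<-56([O]CC[N:4]6C)<-[cH]6[c]1(C)[cH]5[c]2(C)[cH]3[c]46C`, as drawn, C6-H5 and O3-H4 form while Ru5-H5 and N4-H4 break. What happens here is the reduction of a carbonyl group by a ruthenium hydride and the amine bound beside it. The ketone carbon C6, bonded to O3, belongs to a ring of six atoms fused to a pyridone, and that pyridone carries a phenylsulfonyl group beside its own carbonyl. Geometries and energies rest on a neural network potential named OrbMol v2. On the metal side, Ru5 carries the hydride H5 and is bonded to N4, and N4 in turn bears the proton H4, a methyl group and an ethylene chain ending in the alkoxide oxygen, itself bonded to Ru5. At the start Ru5 bears mesitylene and an amino alkoxide. Taken in order, Ru5, N4, H4, O3, C6 and H5 make up a six-membered ring for the transfer. The two molecules make up one complex at the start and at the end.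

The forecaster saw the structures, the type of step, the method and a remark on the start, and no number. The forecaster noted that the metal held the hydride H5 and that N4 held the proton H4, and it reasoned that the pair could reach the carbonyl through a six-membered ring with no ligand leaving. It judged the ketone activated, its aryl ring being an electron-poor pyridone with a strongly withdrawing sulfonyl group, and it took C6 for a good hydride acceptor, which pointed to a low barrier and an early saddle point. It reasoned that the fairly rich mesitylene and the alkoxide arm pushed electrons toward the hydride, that the aromatic ring on C6 could find a stabilising contact with the hydrogens and methyl groups of the ligand, and that the methyl on N4 added little strain. It expected the start to be a hydrogen-bonded encounter minimum with the proton H4 already aimed at O3, which took the association gain out of the barrier. It weighed the favourable loss of a carbonyl π bond and gain of new bonds to hydrogen against the cost of an unsaturated metal amido centre, partly relieved by donation from the nitrogen and alkoxide lone pairs and by a hydrogen bond from the new hydroxyl, and it judged that the activated ketone tipped the balance to a roughly thermoneutral, slightly uphill step. For the saddle point it pictured hydride transfer well advanced but incomplete, with the new bond to C6 still long and the bond from Ru5 to H5 stretched only a little.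

OrbMol v2 imitates ωB97M-V/def2-TZVPD; a small network taught at this level on like steps corrected the electronic energies. The aromatic ring on C6 faces the ring ligand of Ru5, and the opposite arrangement was not computed. Counting starts at the starting form, in gas-phase electronic energy. The computation yields a saddle point 14.8 kcal/mol above the start. The start is one located arrangement of the partners, in one conformer, which need not be the lowest. Set beside the forecast, the guess for the barrier, 8.0 kcal/mol, turned out 6.8 kcal/mol too low. Counted from the start, the final form is 4.3 kcal/mol higher, and the profile gives 10.5 kcal/mol for the reverse step. For end minus start the guess stood at 1.0 kcal/mol, 3.3 kcal/mol too low.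

At the saddle point the hydride lies nearer to carbon than to the metal but still bridges both, and the proton is on the move. C6-H5 is 1.22 Å at the transition state, and Ru5-H5 is 2.01 Å at the transition state. The forecast of the geometry receives its verdict here: for C6-H5 at the saddle the forecast stood at 1.58 Å, 0.36 Å too long, and for Ru5-H5 at the saddle point the guess stood at 1.73 Å, 0.28 Å too short. On the proton side, O3-H4 comes to 1.45 Å at the transition state, and at the transition state N4-H4 measures 1.11 Å. Within the ring of the transfer, the angle Ru5-H5-C6 measures 150° in the transition structure, and the angle N4-H4-O3 measures 171° at the saddle point. In the remaining frame of that ring, Ru5-N4 is 2.12 Å at the saddle point, and O3-C6 is 1.32 Å in the transition structure. No bond lengths are given for the start and the end, as too few were checked. The electronic energies include no zero-point energy, and a hydrogen moves in this step. A stop on the way, at an ion pair in which only the hydride has moved, is not ruled out by this method, and it would mean a second saddle point. Only this step of the cycle was computed.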